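Let us put `C[NH:1][C:6](=O)[C:7]#[C:2]N` on the board next to `C[NH:1][C:2](N)=[C:7]=[C:6]=O` and begin where the forecaster began. The forecaster thought of this as a shift of the methylamino nitrogen across three carbon atoms, with the reacting atoms closed up into a small ring. It reasoned that a ring of this size should give poor overlap between the orbitals that have to meet. The forecaster argued that the amide bond would have to give up its special stabilisation on the way, and it expected this to add to the cost. To the forecaster the amino group at one end of the triple bond and the carbonyl group at the other made a push-pull pair, so that C2 should carry some positive character and should draw the lone pair of N1. The forecaster judged that this help would be limited, and it guessed a barrier of the kind that goes with an unfavourable four-centre shift, eased somewhat by that polarisation. The forecaster also assumed that the cumulene would be the poorer partner of the two in energy. It concluded that the saddle point should therefore look like the product, with the new bond to nitrogen already short and the old one already stretched.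

Now we read the drawing ourselves. N1 carries a methyl group and one hydrogen, and in the reactant it is joined to the carbonyl carbon C6. C6 is joined to C7, and C7 is joined to C2, which bears the free amino group. In the product N1 sits on C2 beside that amino group, and C6 is left as the end of a ketene unit. So N1-C2 forms and N1-C6 breaks. N1, C6, C7 and C2 are the four atoms that make up the ring at the saddle point.

What does the path look like between the two minima? In the calculation the path runs in one stage. We ask next where nitrogen stands at the top of it, and we start from the bond it leaves. The optimised reactant has N1-C6 at 1.37 Å at the reactant end of the path. At the saddle point we find N1-C6 at 1.57 Å at the transition state. The forecast of 1.80 Å for N1-C6 was 0.23 Å too long. Then the other side of the ring, the contact between nitrogen and the amino-bearing carbon. The computed geometry shows N1-C2 at 1.86 Å, and the same pair of atoms ends with N1-C2 at 1.37 Å at the product end of the path. On that distance, the blind forecast of 1.65 Å for N1-C2 at the transition state was 0.21 Å too short.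

Lengths are one way of asking how far things have gone, and bond orders are another. A word on conventions here: the bond orders are of Wiberg's kind, in the IAO basis and the charges are IAO charges, at B3LYP-D3(BJ)/def2-SVP. Around the ring we have an N1-C2 bond order of 0.49 at the transition state and an N1-C6 bond order of 0.79. The carbon chain shows a C7-C2 bond order of 1.92 and a C6-C7 bond order of 1.09. Set against the two ends of the path, the two forming and breaking bonds have made 37% of their change in bond order on average. As to the place of the saddle point along the path, the blind forecast that the transition state would be late does not hold: the saddle point is early.

That leaves the height of the climb. For what we write in the corner of the board, energies are given in electronic energy at ωB97M-V/def2-TZVP//B3LYP-D3(BJ)/def2-SVP in the gas phase, unless something else is named, and a barrier is counted from the minimum at the reactant end of the path. Between the two ends the calculation gives a reaction energy in electronic energy between the minima at the two ends of the path at ωB97M-V/def2-TZVP//B3LYP-D3(BJ)/def2-SVP in the gas phase that comes to -8.2 kcal/mol. At this level, the forecaster's guess that the cumulene would lie above the reactant in energy does not hold. For the saddle point we look at three functionals on one geometry: with the saddle point and the minima on both sides kept as optimised at B3LYP-D3(BJ)/def2-SVP, the barrier in electronic energy above the minimum at the reactant end of the path in the gas phase comes to 58.2 kcal/mol at B3LYP-D3(BJ)/def2-SVP, 59.1 kcal/mol at M06-2X/def2-TZVP and 55.7 kcal/mol at ωB97M-V/def2-TZVP. The blind forecast of 43.0 kcal/mol for the barrier in electronic energy above the minimum at the reactant end of the path at ωB97M-V/def2-TZVP//B3LYP-D3(BJ)/def2-SVP in the gas phase was 12.7 kcal/mol too low.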